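Which bonds have to be made and broken in `C=C[N:8]([CH3:7])[CH2:6][N:9](N)N>>C=C[N:8]=[CH2:6].N[N:9](N)[CH3:7]`, and how far does the barrier of such a step move from one kind of calculation to another?

Let us take the bonds in turn: C7-N9 has to be made, and C7-N8 and N9-C6 have to be broken. In this step, as in every member of its class, a carbon-nitrogen bond forms, two carbon-nitrogen bonds break and a carbon-nitrogen single bond becomes a double bond; the members are steps that start from one molecule, all from a public data set and recomputed here. In the steps of one class the same bonds change and the same ones share an atom; the members have at most 10 non-hydrogen atoms. Now look at what sits on these atoms in the one molecule that goes in. N8 carries three carbon groups: a vinyl group, the methyl group C7 with its three hydrogens, and the methylene group C6 with its two. C6 is the link between N8 and N9. N9 is the middle atom of a chain of three nitrogens, each end of that chain is an amino group, and N9 carries no hydrogen. At the saddle point C6, C7, N8 and N9 form a ring of four atoms. Two molecules come out. One has the new C6-N8 double bond: C6 is now a methylene end bound to N8 alone, and N8 bears the vinyl group and C6. The other has the new C7-N9 bond: N9 now bears the methyl group and the two amino groups.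

Counted from the minimum at the reactant end of the path: electronic energies, gas phase, geometries from B3LYP-D3(BJ)/def2-SVP throughout. Between B3LYP/def2-SVP and B3LYP-D3(BJ)/def2-SVP this step's barrier moves by -1.1 kcal/mol: from 83.7 kcal/mol to 82.6 kcal/mol. Of its class 162 steps are computed alike: for them that move has a median of -0.7 kcal/mol, and eight of ten lie between -1.6 kcal/mol and +0.2 kcal/mol: this step lies inside that span. Here the allowance outweighs the class's median move, -0.7 kcal/mol; take the barrier at B3LYP/def2-SVP of a next step computed alike and add the median of its class; the barrier at B3LYP-D3(BJ)/def2-SVP should lie within 0.9 kcal/mol of that: it held in eight of ten or more of these steps. Left as it stands, this step's 83.7 kcal/mol at B3LYP/def2-SVP lies 1.1 kcal/mol from its barrier at B3LYP-D3(BJ)/def2-SVP; once the median is added the distance is 0.4 kcal/mol (the sum: 83.0 kcal/mol): within the allowance. This step is one of the 162 steps counted.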